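`C=[C:1]1[O:3][C:7](=O)[C@:4]1(C)c1ccccn1>>C=[C:1]=[O:3].C[C:4](c1ccccn1)=[C:7]=O`

`C=[C:1]1[O:3][C:7](=O)[C@@:4]1(C)C(=O)C(F)(F)F>>C=[C:1]=[O:3].C[C:4](C(=O)C(F)(F)F)=[C:7]=O`

Read from left to right, both reactions drawn here are of one class: each is a [2+2] cycloreversion of a 4-alkylidene beta-lactone to two ketenes.

One group is changed between the two structures: the substituent on C4, a 2-pyridyl ring in the 2-pyridyl member, attached through the carbon next to the ring nitrogen, and a trifluoroacetyl group in the trifluoroacetyl member, attached through its carbonyl carbon. The rest of each drawing is the same. Each reactant is a four-membered lactone ring with an exocyclic methylene on one ring carbon. Labels round the ring: C1 carries the methylene, O3 is the ring oxygen, C7 is the ring carbonyl carbon, and C4 is the quaternary carbon, bonded to C1 and C7 and bearing a methyl group and the changed group. In both members two ring bonds break, C4-C1 and C7-O3. O3-C1 rises to a double bond, and so does C4-C7. The changed group therefore sits directly on a reacting atom, and it stays on C4 in the product. Two ketenes come out of each reaction. One is the parent ketene, made of the methylene, C1 and O3, and it is the same for both members. The other is built on C4 and C7: C7 keeps its oxygen, and C4 keeps the methyl group and the changed group.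

The energies at both levels rest on the geometries optimised at B3LYP-D3(BJ)/def2-SVP; for either member a barrier is the height above the reactant at its lowest located minimum; electronic energy and the gas phase apply to every barrier here; which barrier is the lower is said only for gaps over 1.0 kcal/mol.

For the 2-pyridyl member the barrier at M06-2X/def2-TZVP is 49.1 kcal/mol, for the trifluoroacetyl member it is 48.6 kcal/mol: 0.5 kcal/mol apart, and so too close to call.

At ωB97M-V/def2-TZVP the barrier is 50.2 kcal/mol for the 2-pyridyl member and 49.0 kcal/mol for the trifluoroacetyl member; between the two lies a gap of 1.2 kcal/mol, the trifluoroacetyl member being the lower.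

The 2-pyridyl member's barrier moves by +1.1 kcal/mol from M06-2X/def2-TZVP to ωB97M-V/def2-TZVP, the trifluoroacetyl member's by +0.4 kcal/mol; the gap between the two, counted as the trifluoroacetyl member's barrier less the 2-pyridyl member's, changes from -0.5 kcal/mol to -1.2 kcal/mol, by 0.7 kcal/mol.

Taking the counted pairs of the class together, 39 pairs of 40 reactions, a gap moves by 0.2 kcal/mol in the median where a barrier moves by 0.5 kcal/mol (sizes alone), and by 0.4 kcal/mol or less in eight pairs of ten; 26 of the pairs have a gap that is called at M06-2X/def2-TZVP: at ωB97M-V/def2-TZVP the order is kept in 23 of these, turned round in none and too close to call in 3; the count takes in this pair too.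

Where a further pair of the class comes in, the estimate of the gap at ωB97M-V/def2-TZVP is the gap at M06-2X/def2-TZVP, to within 0.4 kcal/mol in eight cases of ten; a single barrier is another matter: its median move, 0.5 kcal/mol, is at least twice the gap's, 0.2 kcal/mol; how true either level is lies outside these numbers.

This pair's own move of the gap, 0.7 kcal/mol, lies beyond the 0.4 kcal/mol that covers eight cases of ten; at M06-2X/def2-TZVP the two are too close to call; at ωB97M-V/def2-TZVP the trifluoroacetyl member has the lower barrier.

How often such an estimate holds was counted on some computed cases of the class; for further cases it may hold less often.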